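`C([S:2]([N:1]1[CH2:3][CH2:4][N:5]([CH2:7][CH2:6]1)C(c1ccccc1)c1ccccc1)(=O)=O)[C@@]12CC[C@H](CC2=O)C1(C)C`

The ring moves, and I start there: C6-C7-N5-C4-C3-N1. Here it is in its molecule: `C([S:2]([N:1]1[CH2:3][CH2:4][N:5]([CH2:7][CH2:6]1)C(c1ccccc1)c1ccccc1)(=O)=O)[C@@]12CC[C@H](CC2=O)C1(C)C`

I read the drawing. N1 and N5 face each other across the ring. N1 holds the sulfonyl group at S2, and a methylene links that sulfur to a bridged bicyclic ketone. N5 holds a diphenylmethyl group. The step is a piperazine ring moving out of its chair. The chair is the one in which S2 on N1 is equatorial. Energies and geometries are those of a neural network potential, OrbMol v2. The two minima are a chair and a twist-boat. Before any number, I look at a blind forecast.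

The forecaster began from cyclohexane and treated this ring as its nearest relative, with leaving the chair a substantial but ordinary cost. The ring nitrogens carry no axial hydrogens and torsions about carbon-nitrogen bonds are softer, and that pointed to a cheaper passage. N1, partly flattened by the sulfonyl group, already stood part of the way towards the half-chair-like transition region, which took the barrier a little below the carbocyclic value and let S2 stay pseudo-equatorial. N5, a true amine, had to keep its diphenylmethyl group pseudo-equatorial, away from any flagpole position, and a small extra cost came from turning that group clear of the hydrogens on C4 and C7. The bicyclic ketone looked remote, a spectator, and any dispersion gain between the aryl rings and the sulfonyl side in the twist form seemed limited by the ring's length. The forecaster settled on a barrier somewhat under that of cyclohexane, with a twist-boat well above the chair and a shallow way back.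

Now I open the calculation. Barriers count from the first minimum, in gas-phase electronic energy, where nothing else is named. The ring makes a climb of 7.6 kcal/mol in electronic energy to the saddle point. One initial conformer stands behind the barrier. On the barrier in electronic energy the forecaster gave 9.0 kcal/mol, which is 1.4 kcal/mol too high. The ring pays a free energy barrier of 7.5 kcal/mol at 298 K (low modes after Grimme). The step ends 2.5 kcal/mol above its start in electronic energy. For end minus start in electronic energy the forecast stood at 5.0 kcal/mol, 2.5 kcal/mol too high. In free energy at 298 K, the end minus the start is 3.0 kcal/mol. The twist-boat then faces a return barrier of 5.1 kcal/mol in electronic energy.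

I want the path itself next. The total of the bond angles around N1 is about 345° in the chair, 358° in the transition state and about 350° in the twist-boat. The angle sum at N5 reads 348° at the transition state, against about 350° in the chair and about 345° in the twist-boat. The total pucker of the ring moves from 0.52 Å through 0.56 Å at the transition state to 0.72 Å. I note where the numbers come from. The potential was fitted to ωB97M-V in def2-TZVPD. I also mark the edge of this work. Other ways out of this chair, and the other chair, were not computed.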